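Question: follow the addition of `[CH:9]#[C:6]C(F)(F)F` to `C[N-:5][N+:7]#[C:4]C(C)=O` along its computed path, and say where the transition state lies, how high the barrier is, and in which order the two new bonds close.

Two bonds have to be made. C4-C9 forms, and N5-C6 forms. No bond is broken outright. With labels on the reacting atoms the reaction is `CC(=O)[C:4]#[N+:7][N-:5]C.FC(F)(F)[C:6]#[CH:9]>>CC(=O)[c:4]1[n:7][n:5](C)[c:6](C(F)(F)F)[cH:9]1`. In the three-atom partner `CC(=O)[C:4]#[N+:7][N-:5]C`, C4 carries the acetyl group and is drawn with a triple bond to the positively charged N7. N7 in turn is bonded to the negatively charged N5, which carries a methyl group. In the alkyne `FC(F)(F)[C:6]#[CH:9]`, C6 carries the trifluoromethyl group and C9 carries a hydrogen atom. The carbon end C4 therefore meets the unsubstituted alkyne carbon C9, and the nitrogen end N5 meets the substituted carbon C6. The reacting atoms C4, N7, N5, C6 and C9 form a ring of five atoms at the transition state. The product `CC(=O)c1cc(C(F)(F)F)n(C)n1` is a five-membered ring in which the trifluoromethyl group stands next to the methylated nitrogen.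

Three things are open. Where on the path does the energy reach its top, and how high is that top? How long are the two new bonds there? Do the two new bonds close together or one after the other?

Two conventions are needed for the answer. For the energies, barriers are counted from the complex of the two partners; unless something else is named they are given in electronic energy, in the gas phase, at B3LYP-D3(BJ)/def2-SVP. For the bonds, the bond orders are of Wiberg's kind, in the IAO basis and the charges are IAO charges.

The place to look at is the top of the energy profile, with the two gaps across which the partners face each other. In the calculation, 16% into the stretch of the path in which the bonds change, the electronic energy at B3LYP-D3(BJ)/def2-SVP in the gas phase stands at 6.8 kcal/mol above the complex of the two partners; C4-C9 is 2.31 Å long (bond order 0.19), N5-C6 is 2.51 Å long (0.13). This point is the saddle point itself: the transition state lies at 16% of the stretch of the path in which the bonds change. The climb comes out as a 6.8 kcal/mol barrier in electronic energy above the complex of the two partners at B3LYP-D3(BJ)/def2-SVP in the gas phase. A single-point energy on the same geometry yields an 8.1 kcal/mol barrier in electronic energy above the complex of the two partners at ωB97M-V/def2-TZVP//B3LYP-D3(BJ)/def2-SVP in the gas phase.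

Beyond the top, what to watch is again the pair of gaps, the carbon-carbon one and the nitrogen-carbon one, now near the middle of the stretch, along with the energy at that place. The computed path shows that 51% into the stretch of the path in which the bonds change, the electronic energy at B3LYP-D3(BJ)/def2-SVP in the gas phase stands at 16.8 kcal/mol below the complex of the two partners; C4-C9 is 1.72 Å long (bond order 0.84), N5-C6 is 2.22 Å long (0.52).

What remains is the question of sequence, which is settled by following the bond orders of both new bonds over the whole stretch. Each bond has a place where it passes the midpoint of its own change: C4-C9 reaches half of its change at 42% of the stretch of the path in which the bonds change, and N5-C6 reaches half of its change at 58% of that stretch. As for the sequence, along the path C4-C9 changes before N5-C6.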